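A methyl sulfoxide group and a cyclobutyl group share one carbon of a cyclobutane ring in the reaction as drawn: `C[S@:2](=[O:5])[C:1]1([CH:7]2CCC2)CCC1>>C[S:2][OH:5].C1C[C:1](=[C:7]2CCC2)C1`. As drawn, from left to right, this step is a sulfoxide syn elimination.

The starting material, `C[S@:2](=[O:5])[C:1]1([CH:7]2CCC2)CCC1`, is a single molecule. Its sulfur, S2, carries a methyl group, the oxygen O5 and the ring carbon C1, and the drawing fixes the configuration at that sulfur. C1 belongs to a four-membered ring and has S2 and C7 as its two partners outside that ring. C7 belongs to another four-membered ring and carries the hydrogen H7. Two molecules stand on the right. One is `C[S:2][OH:5]`, methanesulfenic acid, with a methyl group and a hydroxyl group on sulfur. The other is `C1C[C:1](=[C:7]2CCC2)C1`, an alkene in which each of the two alkene carbons, C1 and C7, is a member of a four-membered ring. H7-O5 is the new bond, and H7-C7 and C1-S2 are lost: H7 passes from C7 to O5, while S2 leaves C1 and takes its methyl group and O5 with it. C7-C1 rises to a double bond. The sulfur-oxygen bond, drawn double on the left, is drawn single on the right.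

The two levels differ in how the energy is computed, not in the structures: the geometries are those of B3LYP-D3(BJ)/def2-SVP; by reaction energy is meant the difference between the separate, relaxed molecules of the two sides; electronic energies in the gas phase are used throughout. From B3LYP/def2-SVP to B3LYP-D3(BJ)/def2-SVP this step's reaction energy goes from 4.5 kcal/mol to 15.4 kcal/mol: a shift of +10.9 kcal/mol. In this class, with 121 steps counted, shifts run from +6.2 kcal/mol to +11.4 kcal/mol in eight cases of ten, with a median of +8.4 kcal/mol; this step is among those counted and lies inside that span. For a further step in this class, add 8.4 kcal/mol to the value at B3LYP/def2-SVP, and the result estimates that step's reaction energy at B3LYP-D3(BJ)/def2-SVP, usually to within 3.0 kcal/mol, that span's farthest reach from its median; what the margin covers is the shift's spread among the counted steps, not the error of either level. Worked on this step, 4.5 kcal/mol plus 8.4 kcal/mol makes 12.9 kcal/mol, where B3LYP-D3(BJ)/def2-SVP gives 15.4 kcal/mol; the two values lie 2.5 kcal/mol apart, inside the margin; taken over unchanged, the value at B3LYP/def2-SVP would lie 10.9 kcal/mol from the one at B3LYP-D3(BJ)/def2-SVP.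

How often such an estimate holds was counted on some computed cases of the class; for further cases it may hold less often.

This step's reaction energy is better taken from ωB97M-V/def2-TZVP, which on the same geometries gives +22.4 kcal/mol.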